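`FC(F)(F)[C:9]1=[C:8](c2cccc(Cl)c2)[CH2:3][C:6](=[O:2])[CH2:5]1`

Notes on a substituted ring ketone. Look at the ring as drawn: C6 is the carbonyl carbon with O2 double-bonded to it, and on either side of C6 stands a methylene, C3 on one side and C5 on the other. C3 is bonded to C8, which carries a meta-chlorophenyl ring. C5 is bonded to C9, which carries the trifluoromethyl group. C8 and C9 share the ring's one carbon-carbon double bond. So the ring has five atoms, C3, C8, C9, C5 and C6, with one methylene on each side between the ketone carbon and the alkene. The two sides differ: one methylene neighbours the aryl-bearing carbon, the other the carbon with the trifluoromethyl group.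

Here is the whole step: `FC(F)(F)[C:9]1=[C:8](c2cccc(Cl)c2)[CH2:3][C:6](=[O:2])[CH2:5]1>>[O+:2]#[C-:6].FC(F)(F)[C:9]([C:8](c1cccc(Cl)c1)=[CH2:3])=[CH2:5]`.

Read across the arrow. On the right stand two molecules: carbon monoxide, `[C-:6]#[O+:2]`, holding C6 and O2, and the open-chain diene `[CH2:3]=[C:8]([C:9](=[CH2:5])C(F)(F)F)c1cccc(Cl)c1`, holding everything else. So C6 has to lose both of its ring neighbours: C3-C6 breaks and C5-C6 breaks. No new bond appears between atoms that were unbonded on the left. Each freed methylene carbon finds its partner inside the old ring: C3-C8 rises to a double bond, C9-C5 rises to a double bond, and C8-C9 drops to a single bond. C6-O2, double on the left, is triple on the right, with a formal plus on oxygen and a formal minus on carbon. The chain of the diene runs C3, C8, C9, C5, so the two substituted carbons are the inner ones and the two methylene carbons are the termini. Neither the chlorine nor the fluorines change a bond.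

So how high is the pass for this one step?

Each number in a solvent rests on single points at the gas-phase geometries, in electronic energy at B3LYP-D3(BJ)/def2-SVP, and is set against the gas phase; the barrier is counted from the minimum at the reactant end of the path; up to 0.5 kcal/mol counts as about the same. The calculation finds a barrier of 55.2 kcal/mol in the gas phase. With the conductor-like model, acetonitrile raises the barrier by 2.1 kcal/mol; toluene raises it by 1.2 kcal/mol. With SMD, acetonitrile raises the barrier by 4.2 kcal/mol; toluene raises it by 3.4 kcal/mol. The trifluoromethyl group stays on C9 and the aryl ring stays on C8 in the drawn diene. For toluene SMD leaves the barrier 2.2 kcal/mol above the conductor-like model's, the larger of the two gaps between the models. By charge is meant the IAO charge. The labelled atoms are the ring carbons C3, C5, C6, C8 and C9 and the carbonyl oxygen O2, and the bonds that change at them are C3-C6 and C5-C6, which break, C3-C8 and C9-C5, which rise to double bonds, C8-C9, which drops to a single bond, and C6-O2, which goes from a double to a triple bond as drawn. At the transition state the labelled atoms bear 0.43 e less charge, signs aside, than at the reactant end of the path. Of every 100 steps computed alike whose labelled atoms bear over 0.10 e less charge, signs aside, at the transition state, acetonitrile in the conductor-like model lowers the barrier in 31, leaves it about the same in 35 and raises it in 34: this step is one of the 34 with the higher barrier; in SMD acetonitrile raises this step's barrier.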